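I look at the drawing: `Brc1ccc([C:5]([CH:9]=[C:4]=[O:8])=[O:3])cc1.[CH:1]#[CH:2]>>Brc1ccc(-[c:5]2[cH:9][c:4](=[O:8])[cH:2][cH:1][o:3]2)cc1`. The forecaster thought of O3, C5, C9 and C4 as one conjugated unit, with O3 and C4 as its two ends. It reasoned that the other molecule would bridge those ends through its two carbons. The step drawn here, read from left to right, is a [4+2] cycloaddition of an alpha-oxoketene with an alkyne to a 4H-pyran-4-one. Partner A is `[O:8]=[C:4]=[CH:9][C:5](=[O:3])c1ccc(Br)cc1`, which bears O3, C4, C5, O8 and C9, and partner B is `[CH:1]#[CH:2]`, which bears C1 and C2.

I fix the drawn facts. O3 is the carbonyl oxygen on C5. C5 carries the bromophenyl ring. C9 links C5 to C4, the central carbon of the ketene, and O8 is bonded to C4. Two new bonds appear: O3-C1 forms, and C4-C2 forms. The product ring has six atoms. In the product, O8 is the carbonyl oxygen on that ring.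

Now the forecast, one step at a time. The forecaster argued that the two ends of partner A would differ. It judged C4 to be a strongly electrophilic carbon with a low-lying empty orbital. It expected C4-C2 to be the advanced bond at the saddle point. It thought O3 a weak nucleophile toward the unpolarized C1. It expected O3-C1 to stay considerably longer than C4-C2.

The height came next. The forecaster thought partner B a poor partner, with frontier orbitals far from those of partner A. It expected the bending of the linear alkyne to cost energy. It also judged the ketene carbon highly reactive. It expected a strongly exothermic step, because the product would gain a conjugated ring. It concluded with one figure for the barrier above the complex of the two partners. It pictured the saddle point as central overall.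

I set that down and turn to the calculation. I take one question at a time. What kind of point is this? It carries a single imaginary frequency of 465i cm-1. The path has a single stage.

Where do the new bonds stand at the saddle point? I begin with the carbon-carbon contact, where the optimised structure has C4-C2 at 2.08 Å at the transition state. The forecast of 2.05 Å for C4-C2 is 0.03 Å shorter than the calculated value and counts as a hit. At the other end of the forming ring I read O3-C1 at 2.18 Å. The forecast of 2.50 Å for O3-C1 is 0.32 Å longer than the calculated value. For scale I go to the finished ring, which has O3-C1 at 1.35 Å at the product end of the path and C4-C2 at 1.47 Å.

How far have the bonds come? Charges are IAO charges and bond orders are Wiberg bond orders in the IAO basis, at B3LYP-D3(BJ)/def2-SVP. I note that the bond order of O3-C1 at the transition state, 0.19, is smaller than that of C4-C2, 0.33. O3-C1 has made 16% of its change in bond order at the transition state, and C4-C2 has made 31% of its change in bond order. On average the two forming bonds stand at 24% of their change in bond order. The blind forecast that the transition state would be central does not hold: the saddle point is early.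

What about the bonds already present? Inside partner A I read C5-C9 with a bond order of 1.21 at the transition state, C9-C4 with a bond order of 1.44 and O3-C5 with a bond order of 1.57. I also note O8-C4 with a bond order of 1.95 and C1-C2 with a bond order of 2.55. The imaginary mode is my next stop. O3-C1 makes up 28% of the stretching of the two forming bonds in the imaginary mode, and C4-C2 makes up 72% of the stretching of the two forming bonds in the imaginary mode.

Which orbital pairing has the narrower gap? The gap from the HOMO of partner B to the LUMO of partner A at B3LYP-D3(BJ)/def2-SVP, 5.9 eV, is smaller than the gap from the HOMO of partner A to the LUMO of partner B at B3LYP-D3(BJ)/def2-SVP, 8.0 eV. On the flow of charge, partner B has given up 0.13 e of charge at the transition state, and partner A has taken up 0.13 e of charge at the transition state.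

Now the energy. Energies are given in electronic energy at ωB97M-V/def2-TZVP//B3LYP-D3(BJ)/def2-SVP in the gas phase, unless something else is named, and a barrier is counted from the complex of the two partners. The whole step comes to a -53.6 kcal/mol reaction energy in electronic energy between the minima at the two ends of the path at ωB97M-V/def2-TZVP//B3LYP-D3(BJ)/def2-SVP in the gas phase. What does reshaping the two partners cost, and what comes back? The 16.1 kcal/mol of electronic energy to distort partner A, the 7.8 kcal/mol of electronic energy to distort partner B and the electronic interaction energy of -9.3 kcal/mol between them add up to the barrier of 14.6 kcal/mol in electronic energy above the separated molecules at B3LYP-D3(BJ)/def2-SVP in the gas phase.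

What does a surrounding medium do? I take two cases. Going from the gas phase to the SMD (solvation model based on density) continuum model of toluene at B3LYP-D3(BJ)/def2-SVP, in electronic energy, raises the barrier, counted from the separated molecules, by 1.1 kcal/mol. Going from the gas phase to the SMD (solvation model based on density) continuum model of acetonitrile at B3LYP-D3(BJ)/def2-SVP, in electronic energy, raises the barrier, counted from the separated molecules, by 2.6 kcal/mol.

One question remains: how high is the climb from the complex? The path has a barrier in electronic energy above the complex of the two partners at ωB97M-V/def2-TZVP//B3LYP-D3(BJ)/def2-SVP in the gas phase that comes to 25.8 kcal/mol. The blind forecast of 27.0 kcal/mol for the barrier in electronic energy above the complex of the two partners at ωB97M-V/def2-TZVP//B3LYP-D3(BJ)/def2-SVP in the gas phase lies 1.2 kcal/mol over the calculated value and counts as a hit.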